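A: The forecaster's first thought on seeing `C[CH:1]1[NH:2][CH:3](C)[CH:8](N)[CH:9]1C` was that a saturated five-membered ring with one nitrogen would split into a three-atom piece and a two-atom piece in a single event. It expected C8-C3 and C1-C9 to stretch within one transition state.

B: As drawn, what comes out?

A: The ring carbons C3 and C1 stay on N2 and leave as `C/C=[NH+]\[CH-]C`, drawn with a positive nitrogen and a negative carbon. C8, which bears the amino group, and C9, which bears a methyl group, leave as `C/C=C\N`.

B: How did the forecaster get from there to a barrier?

A: The forecaster reasoned that the charge-separated fragment would be costly. It reasoned that two carbon-carbon single bonds would be given up for pi bonding that should repay them only in part. The step was therefore expected to cost a great deal of energy, and the barrier was expected to lie above that cost. The forecaster thought that the reverse joining of the two fragments would have a barrier of its own, since it judged both partners nucleophilic. It added that on top.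

B: And the look of the transition state?

A: The forecaster argued that a step so costly should have a late transition state, with both breaking bonds expected to be long already. It reasoned that the amino group on C8 would support the charge developing there, so C8-C3 should be the longer of the two.

B: Then the geometry. Where do the two bonds start?

A: The optimised ring has C8-C3 measuring 1.55 Å at the reactant end of the path and C1-C9 measuring 1.56 Å.

B: What about C8-C3 at the saddle point?

A: There the structure shows C8-C3 measuring 2.50 Å at the transition state. On this distance, the forecast of 2.38 Å for C8-C3 was 0.12 Å too short, which counts as a hit.

B: And the other bond?

A: The same structure has C1-C9 measuring 2.37 Å. The forecast of 2.25 Å for C1-C9 was 0.12 Å too short, which counts as a hit.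

B: Lengths are one gauge. What do the bond orders say?

A: A word on terms: by bond order is meant the Wiberg bond order in the IAO basis, by charge the IAO charge, at B3LYP-D3(BJ)/def2-SVP. With that, C8-C3 has made 73% of its change in bond order at the transition state, and C1-C9 has made 71% of its change in bond order. The ring bonds that remain show a C3-N2 bond order of 1.30, a C1-N2 bond order of 1.29 and a C8-C9 bond order of 1.56.

B: How far along is the saddle point as a whole?

A: For the pair, the two breaking bonds have made 72% of their change in bond order on average. As to its position on the path, the blind forecast that the transition state would be late holds: the transition state is late.

B: Now the energies. What convention?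

A: For all of them, the level is ωB97M-V/def2-TZVP//B3LYP-D3(BJ)/def2-SVP in the gas phase and the energies are given in electronic energy, unless something else is named; a barrier is counted from the minimum at the reactant end of the path. Between the two ends the calculation finds a reaction energy in electronic energy between the minima at the two ends of the path at ωB97M-V/def2-TZVP//B3LYP-D3(BJ)/def2-SVP in the gas phase that comes to 62.1 kcal/mol.

B: How high is the barrier, and does it depend on the functional?

A: With the saddle point and the minima on both sides kept as optimised at B3LYP-D3(BJ)/def2-SVP, the barrier in electronic energy above the minimum at the reactant end of the path in the gas phase comes to 62.7 kcal/mol at B3LYP-D3(BJ)/def2-SVP, 70.6 kcal/mol at M06-2X/def2-TZVP and 74.9 kcal/mol at ωB97M-V/def2-TZVP. Concerning that last value, the blind forecast of 58.0 kcal/mol for the barrier in electronic energy above the minimum at the reactant end of the path at ωB97M-V/def2-TZVP//B3LYP-D3(BJ)/def2-SVP in the gas phase was 16.9 kcal/mol too low.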